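`C[Si](C)(C)C/[C:5](=[CH:4]/[CH:8]=[CH2:1])[CH:3]=[CH2:9]>>C[Si](C)(C)C[C:5]1=[CH:3][CH2:9][CH2:1][CH:8]=[CH:4]1`

`N#Cc1cccc(/[C:5](=[CH:4]/[CH:8]=[CH2:1])[CH:3]=[CH2:9])c1>>N#Cc1cccc([C:5]2=[CH:3][CH2:9][CH2:1][CH:8]=[CH:4]2)c1`

The two reactions drawn here belong to one class: read from left to right, each is a 6 pi electrocyclic ring closure.

Both reactions start from the same kind of open carbon chain: six carbons in the order C1, C8, C4, C5, C3, C9, with double bonds at C1-C8, C4-C5 and C3-C9 and single bonds between them. At the bench you would simply call it a branched triene with a substituent on an inner carbon. The two methylene ends, C1 and C9, join up: C1-C9 is the new bond, and no bond breaks. In the same step, C1-C8 drops to a single bond, C4-C5 drops to a single bond and C3-C9 drops to a single bond, while C8-C4 rises to a double bond and C5-C3 rises to a double bond. The one thing changed is the group on C5. The (trimethylsilyl)methyl member has a methylene carbon there, bearing a trimethylsilyl group. The 3-cyanophenyl member has a benzene ring bonded directly to C5, with a cyano group meta to that link. C5 forms no new bond and keeps all its neighbours. It sits two bonds away from C9 and three from C1. Each product is a six-membered carbon ring with two conjugated double bonds, and the group stays on one of the ring's double-bonded carbons.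

For either member a barrier is the height above the reactant at its lowest located minimum; every barrier below is an electronic energy in the gas phase; the energies at both levels rest on the geometries optimised at B3LYP-D3(BJ)/def2-SVP; which barrier is the lower is said only for gaps over 1.0 kcal/mol.

At M06-2X/def2-TZVP the calculation gives 30.4 kcal/mol for the (trimethylsilyl)methyl member and 29.2 kcal/mol for the 3-cyanophenyl member; between the two lies a gap of 1.2 kcal/mol, the 3-cyanophenyl member being the lower.

The barriers at ωB97M-V/def2-TZVP are 29.9 kcal/mol for the (trimethylsilyl)methyl member and 29.2 kcal/mol for the 3-cyanophenyl member: the two lie 0.7 kcal/mol apart, too close to call.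

Set against M06-2X/def2-TZVP, ωB97M-V/def2-TZVP moves the (trimethylsilyl)methyl member's barrier by -0.5 kcal/mol and the 3-cyanophenyl member's by 0.0 kcal/mol; with its sign, as the 3-cyanophenyl member's barrier less the (trimethylsilyl)methyl member's, the gap reads -1.2 kcal/mol and then -0.7 kcal/mol: a move of 0.5 kcal/mol.

For the 108 pairs counted in this class, which 88 reactions make up, a barrier's move has a median size of 0.2 kcal/mol, a gap's move one of 0.3 kcal/mol, and eight of ten gaps move by no more than 0.4 kcal/mol; the order that is called at M06-2X/def2-TZVP, in 64 pairs, stands at ωB97M-V/def2-TZVP in 50, is turned round in none and is too close to call in 14; the count holds this pair too.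

Where a further pair of the class comes in, the estimate of the gap at ωB97M-V/def2-TZVP is the gap at M06-2X/def2-TZVP, to within 0.4 kcal/mol in eight cases of ten; the barriers themselves move no further in this class: 0.2 kcal/mol in the median against 0.3 kcal/mol; what is counted is how the change of level carries through a pair, not the error of either level.

Here the gap moves by 0.5 kcal/mol and so lies beyond the 0.4 kcal/mol that eight of ten keep; the 3-cyanophenyl member has the lower barrier at M06-2X/def2-TZVP; at ωB97M-V/def2-TZVP the two are too close to call.

How often such an estimate holds was counted on some computed cases of the class; for further cases it may hold less often.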